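Which bonds change in the step `C1CC1[C:2]#[N+:4][O-:6].CC[C:9]#[C:3]C>>CC[c:9]1[o:6][n:4][c:2](C2CC2)[c:3]1C`, and how high is its computed barrier?

The nitrile oxide carries a cyclopropyl group on C2, and its chain runs from C2 through N4 to O6, with a formal positive charge on N4 and a formal negative charge on O6. The alkyne has an ethyl group on C9 and a methyl group on C3. The step drawn here, read from left to right, is a 1,3-dipolar cycloaddition of a nitrile oxide to an alkyne.

Two bonds form. C2-C3 joins the cyclopropyl-bearing carbon of the nitrile oxide to the methyl-bearing carbon of the alkyne, and O6-C9 joins the oxygen to the ethyl-bearing carbon. C2-N4 and C3-C9 are triple bonds in the reactants and double bonds in the product when its ring is written with alternating bonds. The product has a five-membered ring that runs O6, N4, C2, C3, C9 and back to O6, and it bears no formal charge.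

The barriers told here are electronic energies, all at B3LYP-D3(BJ)/def2-SVP; each barrier stands above the separated molecules; the geometries are those optimised in the gas phase, and a solvent model enters by single-point energies on them. This step's barrier stands at 12.1 kcal/mol in the gas phase and at 14.0 kcal/mol in a conductor-like polarizable continuum model of acetonitrile, and the shift is +1.9 kcal/mol. With 285 steps of this class counted, this change of medium moves the barrier by +2.0 kcal/mol in the median; +1.1 kcal/mol to +2.9 kcal/mol covers eight of ten steps; this step belongs to those counted and lies within that span. If a further step of this class is in question, its barrier in the gas phase plus 2.0 kcal/mol stands for the one in the conductor-like model of acetonitrile; the margin that goes with the estimate is 0.9 kcal/mol, the span's greatest distance from the median; that margin is on the change of medium alone. For the step at hand, 12.1 kcal/mol plus 2.0 kcal/mol gives 14.1 kcal/mol; computed in the conductor-like model of acetonitrile, the barrier is 14.0 kcal/mol; the gap, 0.1 kcal/mol, lies inside the margin; without the 2.0 kcal/mol of the rule the gap is 1.9 kcal/mol.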